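On the left of `CC[B:7](CC)[CH2:2][C:6](C)=[O:5]>>CC[B:7](CC)[O:5][C:6](C)=[CH2:2]`, boron B7 carries two ethyl groups and the methylene carbon C2, and C2 in turn is bonded to the carbonyl carbon C6, which bears a methyl group and a double bond to oxygen O5. The step drawn here, read from left to right, is a 1,3-shift of boron from carbon to oxygen in an alpha-boryl ketone.

Start with what a chemist sees in the reactant. Four atoms make up the reacting stretch of the molecule, an open chain B7, C2, C6, O5, with boron at one end and the carbonyl oxygen at the other. The remaining groups on that chain appear unchanged on the right-hand side: the two ethyl groups on B7, the methyl group on C6 and the two hydrogens on C2. Boron has three neighbours in the reactant, all of them carbon. Neither structure carries a formal charge, neither contains a ring, and the two are isomers, with one molecule on each side of the arrow and no partner or reagent drawn.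

Four bonds change, all among those four atoms. B7-O5 forms. B7-C2 breaks. C2-C6 rises to a double bond. C6-O5 drops to a single bond.

What is new in the product is a boron-oxygen link and a carbon-carbon double bond. O5 now bridges boron and C6, boron bears the two ethyl groups and that oxygen, and C2 has become a methylene end. The ketone is gone.

Geometries from B3LYP-D3(BJ)/def2-SVP; on them electronic energies in the gas phase, barriers from the reactant at its lowest located minimum. 10.0 kcal/mol at B3LYP-D3(BJ)/def2-SVP, 7.9 kcal/mol at ωB97M-V/def2-TZVP: this step's barrier moves by -2.1 kcal/mol between the two. Among the 50 steps of its class computed alike the median move is -1.9 kcal/mol; between -2.9 kcal/mol and -0.8 kcal/mol lie eight of ten: this step lies inside that span. In eight of ten or more of these steps the class's median, added to the barrier at B3LYP-D3(BJ)/def2-SVP, gave the barrier at ωB97M-V/def2-TZVP to within 1.1 kcal/mol: on a next step of the class computed alike allow for that much. This step's own sum, 8.1 kcal/mol, misses its barrier at ωB97M-V/def2-TZVP by 0.2 kcal/mol: within the allowance; taken as it is, the barrier at B3LYP-D3(BJ)/def2-SVP misses that at ωB97M-V/def2-TZVP by 2.1 kcal/mol; this step is itself among the 50 steps counted.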